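A: In `C/[CH:7]=[CH:11]/[CH:10]=[CH:5]\[CH:3]=[CH:8]/[CH3:2]>>C[CH2:7]/[CH:11]=[CH:10]\[CH:5]=[CH:3]/[CH:8]=[CH2:2]` one bond has to be made and one broken: H2-C7 forms and H2-C2 breaks.

B: What happens along the carbons between those two ends?

A: Count from C2: C8, C3, C5, C10, C11, C7, a chain of seven carbons. C2-C8 rises to a double bond, and so do C3-C5 and C10-C11. C8-C3, C5-C10 and C11-C7 drop to single bonds.

B: Does the count of carbon-carbon double bonds stay the same on both sides?

A: Yes, three in the reactant and three in the product, in new places along the chain. C2 starts as a methyl carbon and ends as a methylene end. C7 carries the remaining methyl group on both sides.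

B: What do we call the step?

A: As drawn, from left to right, this step is a [1,7]-sigmatropic hydrogen shift.

B: Which level gave the structures?

A: The saddle point and the minima on both sides were optimised at B3LYP-D3(BJ)/def2-SVP; every other level is a single point on those geometries.

B: Then two questions stay open. How high is the saddle point above the reactant, and how far does that number differ from level to level?

A: For the energies, unless the sentence names something else, read every energy as electronic energy at B3LYP-D3(BJ)/def2-SVP in the gas phase and every barrier as measured from the reactant at its lowest located minimum.

B: Start with the level of the geometries.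

A: The calculation gives a barrier of 24.5 kcal/mol at B3LYP-D3(BJ)/def2-SVP in the gas phase, in electronic energy, above the reactant at its lowest located minimum.

B: Now the single points, one level after another.

A: The opening single point yields a barrier of 29.0 kcal/mol at B3LYP/6-31G(d)//B3LYP-D3(BJ)/def2-SVP in the gas phase, in electronic energy, above the reactant at its lowest located minimum. The next one yields a barrier of 25.8 kcal/mol at B3LYP-D3(BJ)/6-31G(d)//B3LYP-D3(BJ)/def2-SVP in the gas phase, in electronic energy, above the reactant at its lowest located minimum.

B: What about the other end of the path, the product?

A: The optimised structures come with a reaction energy of 3.8 kcal/mol at B3LYP-D3(BJ)/def2-SVP in the gas phase, in electronic energy, between the reactant and the product, each at its lowest located minimum. The single points come with a reaction energy of 4.3 kcal/mol at B3LYP/6-31G(d)//B3LYP-D3(BJ)/def2-SVP in the gas phase, in electronic energy, between the reactant and the product, each at its lowest located minimum, and then with a reaction energy of 3.9 kcal/mol at B3LYP-D3(BJ)/6-31G(d)//B3LYP-D3(BJ)/def2-SVP in the gas phase, in electronic energy, between the reactant and the product, each at its lowest located minimum.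

B: Back to the saddle point. How far does the opening single point stand from the level of the geometries?

A: From B3LYP-D3(BJ)/def2-SVP to B3LYP/6-31G(d)//B3LYP-D3(BJ)/def2-SVP the barrier, counted from the reactant at its lowest located minimum, rises by 4.5 kcal/mol; both barriers are in electronic energy in the gas phase.

B: And the next one?

A: From B3LYP-D3(BJ)/def2-SVP to B3LYP-D3(BJ)/6-31G(d)//B3LYP-D3(BJ)/def2-SVP the barrier, counted from the reactant at its lowest located minimum, rises by 1.3 kcal/mol; both barriers are in electronic energy in the gas phase.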